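What happens in the step `C(c1cccc(c1)Cn1c2c(nc1)nc(Cl)n[c:9]2[Cl:6])Cl.C1CCC[NH:7]1>>c1(nc2ncn(c2[c:9]([NH+:7]2CCCC2)n1)Cc1cccc(CCl)c1)Cl.[Cl-:6]`, and how high is its barrier?

C9-N7 forms and C9-Cl6 breaks. What happens here is an attack by a neutral amine on a heteroaryl carbon that carries chlorine. The substrate is a fused bicycle of a six-membered and a five-membered ring. C9 bears Cl6, and its ring neighbours are a ring nitrogen and a fusion carbon. That ring nitrogen links C9 to a carbon that bears the other ring chlorine. The fusion carbon bears the ring nitrogen that carries a methylene link to a benzene ring, itself substituted with a chloromethyl group. The pyrrolidine is a five-membered ring with one nitrogen. That nitrogen, N7, bears H7. In the product as drawn, N7 bears H7, C9 and two ring carbons and has a positive formal charge, and Cl6 has left as chloride.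

How long are the two reacting bonds at the saddle point? For comparison, the calculation yields C9-Cl6 measuring 1.73 Å at the reactant end of the path, and C9-N7 measuring 1.45 Å at the path's product end. The optimised saddle point has 1.75 Å for C9-N7 and 1.85 Å for C9-Cl6 in the transition structure.

How much bonding does each of them carry there? For this question, Wiberg bond orders and charges come from GFN2-xTB. The saddle point carries a bond order of 0.56 for C9-N7 at the saddle point and a bond order of 0.82 for C9-Cl6. Is N7-H7 touched as well? The calculation assigns a bond order of 0.94 for N7-H7.

Which partner gives electrons? The pyrrolidine has given up charge at the saddle point, and the substrate has taken up charge at the transition state.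

That leaves the height of the step. For this energy, the measure is gas-phase electronic energy, from the isolated molecules, unless noted. Behind the energies and coordinates stands OrbMol v2, which is a neural network potential. This step carries a barrier that comes to 10.4 kcal/mol. A single initial conformer lies behind the barrier. The potential approximates ωB97M-V/def2-TZVPD. To agree with DFT on steps of this kind, the energy of the saddle point was lowered by three tenths of a kcal/mol.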